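Student: In `C[C:5]1=[N:6][O:2][C:9](C)([C:4](N)=O)C1>>C[C@:5]1([C:4](N)=O)C[C-:9](C)[O+:2]=[N:6]1`, how does the carboxamide carbon get from one side of the ring to the other, and how high is the climb?

Let us begin with what the drawing shows. The reactant `C[C:5]1=[N:6][O:2][C:9](C)([C:4](N)=O)C1` is a five-membered ring. C9 is a ring carbon that carries a methyl group, the ring oxygen O2, the ring methylene group and the carboxamide carbon C4. On the other side of the methylene group sits C5, which carries a methyl group and is drawn with a double bond to N6, and N6 is joined to O2. In the product `C[C-:9]1C[C@:5](C)([C:4](N)=O)[N:6]=[O+:2]1` the carboxamide group stands on C5. So C9-C4 breaks and C4-C5 forms. C5-N6 drops to a single bond, and N6-O2 rises to a double bond. The drawing leaves a formal negative charge on C9 and a formal positive charge on O2. The reacting atoms make a ring of four in the transition state.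

What would one expect from these structures alone? A forecaster who saw no number reasoned that a charge-separated product without support for its negative charge should sit high above the neutral reactant. From this the forecaster inferred that the transition state would be late. The forecaster thought the carboxamide carbon a poor migrating group, and it reasoned that the methyl group on C9 would do nothing for the emerging negative charge. It also pictured C4 travelling across the ring, so that C9-C4 should stretch before bonding to C5 could start. The forecaster expected C9-C4 to change ahead of C4-C5. It expected a single transition state with no intermediate between, and it guessed a barrier to go with all this.

Now we walk along the path. Two conventions come in front. For the energies, what follows is electronic energy at B3LYP-D3(BJ)/def2-SVP in the gas phase wherever nothing else is named, with each barrier counted from the minimum at the reactant end of the path. For the bonds, the bond orders are of Wiberg's kind, in the IAO basis and the charges are IAO charges.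

Look at where C4 stands relative to its two partners near the start of the stretch: at 2% of the stretch of the path in which the bonds change the electronic energy at B3LYP-D3(BJ)/def2-SVP in the gas phase is 23.4 kcal/mol above the minimum at the reactant end of the path, with C4-C5 at 2.55 Å (bond order 0.02), C9-C4 at 1.73 Å (0.82).

Next, where does the top of the path lie? The calculation places it so: the transition state lies at 66% of the stretch of the path in which the bonds change. On its position: the blind forecast that the transition state would be late does not hold: judged by how far the bond changes have come, the transition state is central.

The same two distances are worth a look on the product side of the top, where at 75% of the stretch of the path in which the bonds change the electronic energy at B3LYP-D3(BJ)/def2-SVP in the gas phase is 61.6 kcal/mol above the minimum at the reactant end of the path, with C4-C5 at 1.92 Å (bond order 0.56), C9-C4 at 2.41 Å (0.17).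

How does each bond come along by itself? For the one that breaks, C9-C4 reaches half of its change at 51% of the stretch of the path in which the bonds change. For the one that forms, C4-C5 reaches half of its change at 67% of that stretch. On the sequence: the blind forecast that C9-C4 would change before C4-C5 along the path has the numbers leaning its way: they put C9-C4 ahead, though not by enough on every measure for a firm call. On the shape of the path: the forecast that the path would run in one stage holds: along the path the bonds change in one stage.

That leaves your second question, the height. The calculation gives a barrier of 63.2 kcal/mol in electronic energy above the minimum at the reactant end of the path at B3LYP-D3(BJ)/def2-SVP in the gas phase. On the same geometries, the calculation also gives a barrier of 68.0 kcal/mol in electronic energy above the minimum at the reactant end of the path at ωB97M-V/def2-TZVP//B3LYP-D3(BJ)/def2-SVP in the gas phase. On the height: the blind forecast of 68.0 kcal/mol for the barrier in electronic energy above the minimum at the reactant end of the path at B3LYP-D3(BJ)/def2-SVP in the gas phase came out 4.8 kcal/mol too high.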